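Take the reaction `[CH:5]#[N+:3][O-:2].O=C(OCc1ccccc1)[CH:7]=[CH2:4]>>O=C(OCc1ccccc1)[C@@H:7]1[CH:5]=[N:3][O:2][CH2:4]1` and read it one group at a time. On the left stands a chain of three heavy atoms. C5 has a triple bond to N3, N3 bears a formal positive charge and is bonded to O2, and O2 bears a formal negative charge. What sits on C5? One hydrogen and nothing else. And on O2? Nothing; it is the end of the chain.

The second partner is an alkene with two different ends. C4 is a methylene end with its two hydrogens. C7 carries one hydrogen and the ester group, whose carbonyl carbon is bonded directly to C7 and whose other oxygen leads on to the benzyl group.

Which end meets which? The product gives the answer. C5 is bonded to C7, so the carbon end of the chain has joined the carbon that bears the ester group. O2 is bonded to C4, so the oxygen end has joined the methylene end.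

Now walk round the product ring, which has five members: C7, C5, N3, O2, C4, and back to C7. C5 keeps its hydrogen and now has a double bond to N3. N3 and O2 are neutral as drawn. C4 is a methylene between O2 and C7. The ester group stays on C7, which is now a stereocentre. Does anything leave? Nothing does: every atom of both partners is in the product.

What does the saddle point of this step look like? There the reacting atoms form a ring of five atoms, and the ester carbonyl group is s-trans to the reacting C7-C4 double bond.

Energies are electronic, at B3LYP-D3(BJ)/def2-SVP; the barrier is counted from the complex of the two partners; each number in a solvent rests on single points at the gas-phase geometries and is set against the gas phase; 0.5 kcal/mol or less counts as about the same. The calculation finds a barrier of 15.7 kcal/mol in the gas phase for this step. In acetonitrile the conductor-like model raises the barrier by 0.2 kcal/mol and SMD lowers it by 0.3 kcal/mol: both count as about the same as in the gas phase. In toluene the conductor-like model raises the barrier by 0.1 kcal/mol and SMD lowers it by 0.1 kcal/mol: both count as about the same as in the gas phase. Acetonitrile and toluene leave the barrier about where the other does, 0.1 kcal/mol apart, both in the conductor-like model. Charges are IAO charges. The labelled atoms are C5, N3 and O2 of the three-atom chain and C7 and C4 of the alkene; at them C5-C7 and O2-C4 form, C5-N3 goes from a triple to a double bond, and C7-C4 drops to a single bond. At the transition state the labelled atoms bear 0.24 e less charge, signs aside, than at the reactant end of the path. In every 100 steps computed alike whose labelled atoms bear over 0.10 e less charge, signs aside, at the transition state, acetonitrile in the conductor-like model lowers the barrier in 31, raises it in 34 and leaves it about the same in 35: this step belongs to the 35 with about the same barrier; in SMD acetonitrile leaves this step's barrier about the same.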